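In `C/[C:2](N)=[C:3](/N)[CH2:4][C:9](=O)O>>C[C:2](N)([C:9](=O)O)[C:3](N)=[CH2:4]` one bond has to be made, C9-C2, and one has to be broken, C4-C9. A class means here the same pattern of bonds that form, break or change their order, between the same elements; its members are steps of two public data sets, computed anew. The reactant is an unbranched chain of five carbon atoms, with a methyl group at one end and a carboxylic acid group at the other. C2 carries the methyl group and an amino group, and a double bond joins it to C3. C3 carries the second amino group and the methylene carbon C4. As drawn, the methyl group on C2 and the amino group on C3 stand on opposite sides of this double bond. C4 bears two hydrogen atoms and the carboxyl carbon C9. One molecule gives one molecule, and reactant and product are isomers. C9 keeps its carbonyl oxygen and its hydroxyl group, so the carboxyl group passes as one unit from C4 to C2. Each nitrogen stays on its carbon, and no hydrogen atom changes its place. Two other bonds change their order in the same step: C3-C2 drops to a single bond, and C4-C3 rises to a double bond. What is new in the product, `[CH2:4]=[C:3](N)[C:2](C)(N)[C:9](=O)O`, is the C9-C2 bond and the double bond C4-C3. C2 now bears four different groups: methyl, amino, carboxyl and the rest of the chain through C3. It is a stereocentre, drawn with no configuration. C4 is now a terminal methylene group, and C3 keeps its amino group. At the saddle point the reacting atoms C2, C3, C4 and C9 form a ring of four atoms. Electronic energies in the gas phase, barriers from the minimum at the reactant end of the path; both levels on geometries from B3LYP-D3(BJ)/def2-SVP. This step's barrier reads 53.8 kcal/mol at M06-2X/def2-TZVP and 52.6 kcal/mol at ωB97M-V/def2-TZVP, a move by -1.2 kcal/mol. That move has a median of +0.4 kcal/mol in its class (808 steps computed alike) and runs from -1.1 kcal/mol to +2.2 kcal/mol in eight of ten: this step lies under the lower end of that span. Between M06-2X/def2-TZVP and ωB97M-V/def2-TZVP the class's median move is small, +0.4 kcal/mol: on a next step of this class computed alike it is the allowance that counts: 1.8 kcal/mol around the barrier at M06-2X/def2-TZVP with the median added, as in eight of ten or more of these steps. For this step the sum is 54.2 kcal/mol and the barrier at ωB97M-V/def2-TZVP 52.6 kcal/mol: 1.6 kcal/mol apart, within the allowance; the allowance is the longer of the span's two sides, so a step beyond the span's nearer end can still lie within the allowance; with nothing added the two barriers lie 1.2 kcal/mol apart; this step is itself among the 808 steps counted.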